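Start, as you always do, with the structures as drawn. The diene `CC[C:8]([CH:7]=[CH2:4])=[CH2:6]` carries an ethyl group on C8, while C7 has only a hydrogen, and C4 and C6 are the two methylene ends. The other molecule, `N#C/[CH:2]=[CH:3]/Cl`, has a cyano group on C2 and a chlorine on C3, on opposite sides of the C2-C3 double bond.

Which bonds must change? C4-C2 forms and C6-C3 forms. C4-C7, C8-C6 and C2-C3 each drop to a single bond, and C7-C8 rises to a double bond. What results is `CCC1=CC[C@H](C#N)[C@@H](Cl)C1`, a cyclohexene with the cyano group and the chlorine on neighbouring ring carbons. At the saddle point the reacting atoms form a ring of six atoms, and its shape is endo.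

Where were the geometries found? The saddle point and the minima on both sides were optimised at B3LYP-D3(BJ)/def2-SVP in the gas phase, and every other level is a single point on those geometries. Now you need a convention: energies are given in electronic energy at B3LYP-D3(BJ)/def2-SVP in the gas phase, unless something else is named, and a barrier is counted from the separated molecules.

How does the barrier differ when you change the level? And what does the dispersion term do to it? Take the dispersion term to begin with: at B3LYP-D3(BJ)/def2-SVP, in electronic energy, the D3(BJ) dispersion term lowers the barrier, counted from the separated molecules, by 11.0 kcal/mol. Keep the functional and change the basis set: going from B3LYP-D3(BJ)/def2-SVP to B3LYP-D3(BJ)/def2-TZVP//B3LYP-D3(BJ)/def2-SVP, in electronic energy in the gas phase, raises the barrier, counted from the separated molecules, by 3.7 kcal/mol. Next comes another level: going from B3LYP-D3(BJ)/def2-SVP to M06-2X/def2-TZVP//B3LYP-D3(BJ)/def2-SVP, in electronic energy in the gas phase, raises the barrier, counted from the separated molecules, by 6.7 kcal/mol. And the remaining one: going from B3LYP-D3(BJ)/def2-SVP to ωB97M-V/def2-TZVP//B3LYP-D3(BJ)/def2-SVP, in electronic energy in the gas phase, raises the barrier, counted from the separated molecules, by 7.1 kcal/mol.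

So how high is the barrier at each of these levels? With all five set side by side, the barrier in electronic energy above the separated molecules in the gas phase, always with the saddle point and the minima on both sides as optimised at B3LYP-D3(BJ)/def2-SVP, comes to 12.1 kcal/mol at B3LYP-D3(BJ)/def2-SVP, 23.1 kcal/mol at B3LYP/def2-SVP, 15.8 kcal/mol at B3LYP-D3(BJ)/def2-TZVP, 18.8 kcal/mol at M06-2X/def2-TZVP and 19.2 kcal/mol at ωB97M-V/def2-TZVP.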